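The bonds to be broken and rebuilt can be read from the labels of `N#Cc1ccc([C:9]2=[C:2](C(F)(F)F)[CH2:3][S:4](=O)(=O)[CH2:5]2)cc1>>N#Cc1ccc([C:9]([C:2](C(F)(F)F)=[CH2:3])=[CH2:5])cc1.O=[S:4]=O`: C3-S4 and C5-S4 break, and the carbon skeleton reorganises across C3-C2, C2-C9 and C9-C5. The step drawn here, read from left to right, is a cheletropic loss of sulfur dioxide from a 3-sulfolene to a diene. The reactant `N#Cc1ccc([C:9]2=[C:2](C(F)(F)F)[CH2:3][S:4](=O)(=O)[CH2:5]2)cc1` contains a five-membered ring of four carbon atoms and one sulfur atom. Going round the ring, the atoms run C9, C2, C3, S4, C5 and back to C9. S4 carries two oxygen atoms, each drawn with a double bond, and its two ring neighbours are the methylene carbons C3 and C5. The one carbon-carbon double bond of the ring joins C9 and C2. C2 bears a trifluoromethyl group and is bonded to the methylene carbon C3. C9 bears a phenyl ring, which has a cyano group in the para position, and is bonded to the methylene carbon C5. The two methylene carbons therefore have different neighbours: C3 stands next to the carbon with the trifluoromethyl group, and C5 stands next to the carbon with the cyanophenyl group.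

Two bonds break, and both of them end at S4: C3-S4 and C5-S4. S4 departs with its two oxygen atoms as sulfur dioxide, `O=S=O`. No pair of atoms that is unbonded in the reactant is bonded in the products, so the changes among the carbon atoms concern bonds already present. C3-C2 rises to a double bond. C9-C5 rises to a double bond. C2-C9 drops to a single bond. The ring is gone in the products, and the one reactant molecule has become two molecules. The organic product `N#Cc1ccc([C:9]([C:2](C(F)(F)F)=[CH2:3])=[CH2:5])cc1` is an open-chain diene in which the four carbon atoms C3, C2, C9 and C5 form an unbranched sequence. C3 and C5 are its methylene ends, each still carrying two hydrogen atoms. C2 keeps the trifluoromethyl group and C9 keeps the cyanophenyl group, so both substituents stand on the inner carbon atoms of the diene. The cyano group and the carbon-fluorine bonds are the same on both sides of the arrow.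

A bond's progress is the share made of its change in Wiberg bond order from end to end of the path; the energies, electronic, in the gas phase, at B3LYP-D3(BJ)/def2-SVP, count from the minimum at the reactant end of the path. The step has a barrier of 19.5 kcal/mol and a reaction energy of -0.2 kcal/mol. At the saddle point C3-S4 measures 2.43 Å (bond order 0.29) and C5-S4 measures 2.20 Å (bond order 0.41). There the two breaking bonds have come 54% of their way on the mean; in its class, 408 steps computed alike, the median is 54% and eight of ten lie between 50% and 58%: this step lies inside that span. Of these steps the half with a reaction energy of +1.1 kcal/mol or under has its saddle points at a median of 54%, the other half at 55%: within a point of each other: in this class the two halves do not part; this step is of the half with the lower reaction energies. Taken class by class, 87 classes computed alike: the classes' saddle points lie at a median of 27% in the third with the most downhill median reaction energies (-107.9 kcal/mol to -31.5 kcal/mol), 39% in the middle third, 51% in the third at the uphill end (-9.5 kcal/mol to +39.7 kcal/mol); this step's class, at +1.1 kcal/mol, belongs to the last third; for related steps textbooks know this direction, the more downhill the earlier the saddle point, as the Hammond postulate. In this step's class the bonds have come within 4 points of the class's median in eight of ten or more of the steps: so much to allow for on a next step of the class. Oxidised sulfur needs a larger basis than def2-SVP. On the same geometries the more reliable ωB97M-V/def2-TZVP gives this step a barrier of 33.5 kcal/mol and a reaction energy of +11.3 kcal/mol. In electronic energy the step is therefore uphill, not downhill. At ωB97M-V/def2-TZVP the median reaction energy for this step's class would be about +14 kcal/mol in place of +1.1 kcal/mol.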